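The ethyl member: `CC[C:5]#[N+:1][O-:4].CC/[CH:9]=[CH:7]/C=O>>CC[C:5]1=[N:1][O:4][C@H:7](C=O)[C@H:9]1CC`. The hydrogen member: `[CH:5]#[N+:1][O-:4].CC/[CH:9]=[CH:7]/C=O>>CC[C@@H:9]1[CH:5]=[N:1][O:4][C@H:7]1C=O`.

As drawn, from left to right, either reaction is a 1,3-dipolar cycloaddition of a nitrile oxide to an alkene.

Common to both: the alkene partner `CC/[CH:9]=[CH:7]/C=O`, a five-carbon chain with an aldehyde group at one end. Its double bond is C9-C7, drawn trans; C7 carries the aldehyde group and C9 carries an ethyl group. Common as well: the three-atom unit of the nitrile oxide, C5, N1 and O4, with C5 triple-bonded to N1, a formal plus charge on N1 and a formal minus charge on O4. In both reactions two bonds form, C5-C9 and O4-C7, and none is drawn as breaking. C9-C7 drops to a single bond, and C5-N1 is drawn triple on the left and double on the right. The one group that is changed sits on C5: an ethyl group in the ethyl member, a hydrogen in the hydrogen member. C5 is itself a reacting atom: it gains the bond to C9. Each product has a ring of five atoms: C5, N1, O4, C7 and C9. Outside the ring, C5 keeps its ethyl group or hydrogen, C7 the aldehyde group and C9 its ethyl group; C7 and C9 are drawn as stereocentres.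

The kind of energy and the medium stay the same throughout: electronic energy, in the gas phase; each structure is the one optimised at B3LYP-D3(BJ)/def2-SVP, whatever the level of its energy; no lower barrier is named where the two lie within 1.0 kcal/mol; the two barriers have one kind of zero: the separated molecules. At B3LYP/def2-SVP the calculation gives 15.4 kcal/mol for the ethyl member and 15.0 kcal/mol for the hydrogen member, a gap of 0.4 kcal/mol: too close to call. At B3LYP-D3(BJ)/def2-SVP one finds a barrier of 7.3 kcal/mol for the ethyl member and of 9.3 kcal/mol for the hydrogen member: the ethyl member has the lower one, by 2.0 kcal/mol. From B3LYP/def2-SVP to B3LYP-D3(BJ)/def2-SVP the ethyl member's barrier moves by -8.1 kcal/mol and the hydrogen member's by -5.7 kcal/mol: the gap (the hydrogen member's barrier less the ethyl member's) goes from -0.4 kcal/mol to +2.0 kcal/mol and so moves by 2.4 kcal/mol. Across 781 counted pairs of 884 reactions in this class, a single barrier moves by a median of 7.6 kcal/mol, the gap of a pair by a median of 0.5 kcal/mol, signs left aside; eight of ten gaps keep within 1.2 kcal/mol; the order that is called at B3LYP/def2-SVP, in 420 pairs, stands at B3LYP-D3(BJ)/def2-SVP in 353, is turned round in 8 and is too close to call in 59; this pair is one of those counted. Turning to a further pair of the class, the gap at B3LYP-D3(BJ)/def2-SVP is estimated as the gap at B3LYP/def2-SVP, plus or minus 1.2 kcal/mol in eight cases of ten; a single barrier is another matter: its median move, 7.6 kcal/mol, is at least twice the gap's, 0.5 kcal/mol; how true either level is lies outside these numbers. For this pair the gap's move is 2.4 kcal/mol: beyond the 1.2 kcal/mol of eight in ten; at B3LYP/def2-SVP the two are too close to call; at B3LYP-D3(BJ)/def2-SVP the ethyl member has the lower barrier.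

How often such an estimate holds was counted on some computed cases of the class; for further cases it may hold less often.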